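In the drawing `C[S@:9](=[O:2])[C:6](C)(C)[CH:4](C(F)F)C(F)F>>C[S:9][OH:2].C[C:6](C)=[C:4](C(F)F)C(F)F` one bond has to be made, H4-O2, and two have to be broken, H4-C4 and C6-S9. The step drawn here, read from left to right, is a sulfoxide syn elimination. The starting molecule is a sulfoxide. Sulfur S9 is a stereocentre as drawn and carries three groups: a methyl group, the oxygen O2 on a double bond, and the carbon C6. C6 has no hydrogen: besides S9 and C4 it bears two methyl groups. C4 bears H4 as its one hydrogen, along with two difluoromethyl groups. Each of those groups has two fluorines and a hydrogen of its own on one carbon. The atoms between the two ends of the new bond are linked in a line: O2 on S9, S9 on C6, C6 on C4, C4 on H4. Two molecules come out of the step. In the small one, S9 bears the methyl group and a single bond to O2, and O2 bears the former H4. The other is an alkene in which C4-C6 rises to a double bond, with two methyl groups on C6 and two difluoromethyl groups on C4. In this class one molecule passes through the saddle point; its barriers here are measured from the reactant at its lowest located minimum, at B3LYP-D3(BJ)/def2-SVP, gas phase, on that level's own geometries and harmonic frequencies. To the electronic barrier is added the change in zero-point energy, the energy that a molecule's vibrations keep even at absolute zero. This step's barrier is 17.9 kcal/mol in electronic energy and 14.0 kcal/mol with zero-point energy: a correction of -3.9 kcal/mol. 127 steps of the class are counted: their median correction is -3.9 kcal/mol, and four of five run from -4.3 kcal/mol to -3.6 kcal/mol; this step's correction lies inside that range. An estimate for a further step of the class: its electronic barrier with 3.9 kcal/mol taken off, give or take 0.4 kcal/mol; at least four counted steps in five bear that out. Applied here the rule yields 14.0 kcal/mol, the calculation 14.0 kcal/mol; that leaves 0.0 kcal/mol, which is inside the margin. This step's electronic barrier is better taken from ωB97M-V/def2-TZVP, which on the same geometries gives 28.5 kcal/mol.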